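`C/[N:8]=[CH:5]/[CH:7]=[CH:9]\[O:3][C:2](=O)c1ccco1>>C[N:8](/[CH:5]=[CH:7]\[CH:9]=[O:3])[C:2](=O)c1ccco1`

`C[Si](C)(C)C[C:2](=O)[O:3]/[CH:9]=[CH:7]\[CH:5]=[N:8]\C>>C[Si](C)(C)C[C:2](=O)[N:8](C)/[CH:5]=[CH:7]\[CH:9]=[O:3]`

The pair shown is made of two reactions of a single class: from left to right as drawn, a 1,5-shift of an acyl group from oxygen to nitrogen each time.

The single change between the two structures is the group on C2: a 2-furyl ring in the 2-furyl member, a (trimethylsilyl)methyl group in the (trimethylsilyl)methyl member. On the left-hand side of both members stands an open-chain enol ester: C2 carries its carbonyl oxygen and is bonded to O3, O3 is bonded to C9, and the chain of C9, C7 and C5 ends in the imine nitrogen N8, which bears a methyl group. On the right-hand side stands an amide: C2 is bonded to N8, and the chain ends in an aldehyde, with O3 as its oxygen on C9. New on the right is N8-C2; O3-C2 is gone. Along the chain, N8-C5 and C7-C9 each drop to a single bond, while C5-C7 and C9-O3 each rise to a double bond.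

The changed group stands on C2 on both sides: it is bonded directly to an atom whose bonds change. In the 2-furyl member, the atom on C2 is a carbon of the five-membered ring, next to the ring oxygen. In the (trimethylsilyl)methyl member, the atom on C2 is a methylene carbon, and the silicon with its three methyl groups is bonded to that carbon.

The level B3LYP-D3(BJ)/def2-SVP and electronic energy are common to the four reaction energies; right-hand side less left-hand side, taken between the reactant and the product, each at its lowest located minimum: that is either member's reaction energy; reaction energies are ranked with their signs, the more negative being the lower, and not ranked at 1.0 kcal/mol or less apart; reactants and products keep their gas-phase structures, and the solvent model is applied to these in a single-point calculation.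

The reaction energies in the gas phase are -7.5 kcal/mol (the 2-furyl member) and -6.1 kcal/mol (the (trimethylsilyl)methyl member): a difference of 1.4 kcal/mol, and the 2-furyl member lies lower.

For the reaction energy in a conductor-like polarizable continuum model of acetonitrile the calculation returns -7.6 kcal/mol for the 2-furyl member and -9.7 kcal/mol for the (trimethylsilyl)methyl member: a difference of 2.1 kcal/mol, and the (trimethylsilyl)methyl member lies lower.

Run the (trimethylsilyl)methyl member's reaction forwards and the 2-furyl member's backwards, on paper: the energy of that exchange is the (trimethylsilyl)methyl member's reaction energy less the 2-furyl member's.

Putting the conductor-like model of acetonitrile in place of the gas phase shifts the 2-furyl member's reaction energy by -0.1 kcal/mol and the (trimethylsilyl)methyl member's by -3.6 kcal/mol; with its sign, the difference is +1.4 kcal/mol before and -2.1 kcal/mol after the change, 3.5 kcal/mol apart.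

For this class the count runs over 168 pairs, which draw on 147 reactions: a pair's difference changes by a median of 1.1 kcal/mol, against 2.0 kcal/mol for a reaction energy alone, both as sizes; in eight pairs out of ten the change is 2.2 kcal/mol or less; of 107 pairs with a lower member in the gas phase, that member is still the lower in the conductor-like model of acetonitrile in 82, the other one in 2, and the call is too close in 23; this pair was itself counted.

For a pair of the class that was not counted, take the difference as it stands in the gas phase and use that value in the conductor-like model of acetonitrile: eight pairs out of ten stay within 2.2 kcal/mol; in 82 of the 107 ranked pairs the lower member stays the same; one reaction energy alone shifts by 2.0 kcal/mol in the median, more than the 1.1 kcal/mol of a difference but short of double; whether the continuum model is right in itself, these counts do not say.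

The rule, applied to this pair, misses by 3.5 kcal/mol, outside the 2.2 kcal/mol allowed; the lower member changes: the 2-furyl member in the gas phase, the (trimethylsilyl)methyl member in the conductor-like model of acetonitrile.

How often such an estimate holds was counted on some computed cases of the class; for further cases it may hold less often.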